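At the reactant end of the path every bond stands as drawn on the left of this scheme: `CC/[CH:2]=[N+:1](/C)[O-:9].C/[CH:8]=[CH:7]/OC(F)(F)F>>CC[C@H:2]1[N:1](C)[O:9][C@H:7](OC(F)(F)F)[C@H:8]1C`. On the left, C2 carries an ethyl group and one hydrogen and is double-bonded to N1. N1 bears a methyl group and O9 and has the formal positive charge, while O9 holds the formal negative charge. In the other molecule C7 and C8 share a double bond. C8 bears a methyl group, and C7 bears an oxygen that carries a trifluoromethyl group.

As drawn, from left to right, this step is a 1,3-dipolar cycloaddition of a nitrone to an alkene.

On the right, two new bonds link the two molecules: C2-C8 forms and O9-C7 forms. C2-N1 drops to a single bond, and C8-C7 drops to a single bond. The drawn product holds a five-membered ring of C2, N1, O9, C7 and C8, and its formal charges are gone. The ethyl group stays on C2 and the oxygen with its trifluoromethyl group stays on C7, so both end up on the new ring.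

Where on the way from left to right does the transition state lie? 46% of the stretch of the path in which the bonds change lies before the transition state. The path has a single stage.

C2-C8 and O9-C7 are the two bonds to watch from here, and their progress is read from computed orders: bond orders are Wiberg bond orders in the IAO basis and charges are IAO charges. How far have these two forming bonds come at the transition state? At the transition state the two forming bonds stand, on average, at 36% of their change in bond order; under 40% counts as early and over 60% as late, so it is early; the per cent of the stretch measures something else, the place on the way.

Energies come next. The level is B3LYP-D3(BJ)/def2-SVP in the gas phase, the energies are given in electronic energy and a barrier is counted from the complex of the two partners, unless something else is named. The transition state computed for this step is the exo one; the endo one lies lower in energy. Endo and exo go by the alkene's methyl group here, and not by its ether group. How high is the barrier at that transition state? The calculation finds an 18.7 kcal/mol barrier at B3LYP-D3(BJ)/def2-SVP in the gas phase, in electronic energy, above the complex of the two partners. Beside it stands a 22.8 kcal/mol barrier at ωB97M-V/def2-TZVP//B3LYP-D3(BJ)/def2-SVP in the gas phase, in electronic energy, above the complex of the two partners.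

Now look at the pairs C2 and C8, O9 and C7, as the path carries on. Once 50% of the stretch of the path in which the bonds change lies behind, the electronic energy at B3LYP-D3(BJ)/def2-SVP in the gas phase has come to 18.5 kcal/mol above the complex of the two partners; C2-C8 measures 2.18 Å (bond order 0.43), O9-C7 measures 2.05 Å (0.39).

How do C2-C8 and O9-C7 stand at the close of the stretch in which they change? Once 99% of that stretch lies behind, the energy has come to -18.8 kcal/mol; C2-C8 measures 1.64 Å (bond order 0.93), O9-C7 measures 1.49 Å (0.93).

At 99% of that stretch the path is not yet at its end: the energy there lies 7.6 kcal/mol above the minimum at the product end of the path. The step as a whole comes out at a -26.4 kcal/mol reaction energy at B3LYP-D3(BJ)/def2-SVP in the gas phase, in electronic energy, between the minima at the two ends of the path.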